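The groups at the reacting atoms can be read straight off the drawing: `FC(F)(F)c1ccc([N:9]=[N+:1]=[N-:5])cc1.CO/[CH:2]=[CH:3]/C>>CO[C@@H:2]1[N:9](c2ccc(C(F)(F)F)cc2)[N:1]=[N:5][C@H:3]1C`. The step drawn here, read from left to right, is a 1,3-dipolar cycloaddition of an azide to an alkene.

The azide is `[N-:5]=[N+:1]=[N:9]c1ccc(C(F)(F)F)cc1`: a benzene ring with a trifluoromethyl group para to a chain of three nitrogens. N9 is the nitrogen bonded to the ring. N1 is the middle nitrogen, with the formal plus charge. N5 is the terminal nitrogen, with the formal minus charge and no substituent. The alkene is `C/[CH:3]=[CH:2]/OC`, with its methoxy and methyl groups drawn trans across the double bond. C2 carries the methoxy group, attached through oxygen, and one hydrogen. C3 carries the methyl group and one hydrogen. The benzene ring and the trifluoromethyl group take part in none of the bond changes.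

Two bonds form, one at each alkene carbon: N9 bonds to C2, the carbon with the methoxy group, and N5 bonds to C3, the carbon with the methyl group. C2-C3 drops to a single bond. N9-N1 drops to a single bond. N5-N1 is drawn as a double bond on both sides of the arrow. The product is `CO[C@H:2]1[C@H:3](C)[N:5]=[N:1][N:9]1c1ccc(C(F)(F)F)cc1`, and what is new in it is a ring of five atoms, closed through the two new bonds and free of formal charges. In that ring N9 bears the benzene ring, C2 the methoxy group and C3 the methyl group, and C2 and C3 are both drawn as stereocentres.

Electronic energies in the gas phase, barriers from the separated molecules; both levels on geometries from B3LYP-D3(BJ)/def2-SVP. At M06-2X/def2-TZVP this step's barrier is 21.2 kcal/mol, at ωB97M-V/def2-TZVP 18.4 kcal/mol: a move by -2.8 kcal/mol. For that change the class's median is -2.4 kcal/mol over 443 steps computed alike; eight of ten lie between -2.7 kcal/mol and -1.9 kcal/mol; this step lies under the lower end of that span. Add the class's median to a barrier at M06-2X/def2-TZVP: in eight of ten or more of these steps the sum lay within 0.5 kcal/mol of the barrier at ωB97M-V/def2-TZVP; on a next step of the class allow for as much. On this step itself 21.2 kcal/mol with the median added gives 18.8 kcal/mol, 0.4 kcal/mol from the 18.4 kcal/mol at ωB97M-V/def2-TZVP: within that allowance.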